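Take nothing on trust and start from the drawing: `C/[N:3]=[C:9](C#N)/[CH:5]=[C:4](/C)[CH3:8]>>C[NH:3]/[C:9](C#N)=[CH:5]\[C:4](C)=[CH2:8]`. N3 carries a methyl group and is doubly bonded to C9. C9 carries a cyano group and is joined to C5, which is doubly bonded to C4. C4 carries a methyl group of its own beside C8, the methyl carbon that holds H8.

As drawn, from left to right, this step is a [1,5] sigmatropic shift of hydrogen from a methyl group, cis to the imine carbon and facing the lone pair of nitrogen, to the nitrogen of a 1-azadiene, giving a dienamine.

Read off the two sides, H8-N3 forms and H8-C8 breaks. C8-C4 rises to a double bond and C5-C9 rises to a double bond, while C4-C5 drops to a single bond and C9-N3 drops to a single bond.

What should these groups do to the barrier? The forecaster reasoned that the cyano group on C9 would lower the product energy and thereby lower the barrier somewhat. The forecaster thought that a nitrogen terminus would take up hydrogen better than a carbon one. The forecaster argued that H8 would have to sit midway between two distant atoms at the saddle. The forecaster expected the conjugated system to be partly disrupted there. From these points the forecaster inferred a figure for the barrier. The forecaster reasoned that H8 would be shared between C8 and N3 at the saddle. From this it concluded that the two bonds would change together, that the transition state would lie near the middle of the path and that the path would run in a single stage.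

Before any number is taken on trust, unless something else is named, an energy here is an electronic energy at B3LYP-D3(BJ)/def2-SVP in the gas phase and a barrier is counted from the minimum at the reactant end of the path. As for the bonds to H8, by bond order is meant the Wiberg bond order in the IAO basis.

How far from N3 does H8 stand on the climb? Once 26% of the stretch of the path in which the bonds change lies behind, the electronic energy at B3LYP-D3(BJ)/def2-SVP in the gas phase has come to 16.8 kcal/mol above the minimum at the reactant end of the path; H8-N3 measures 1.63 Å (bond order 0.15), H8-C8 measures 1.14 Å (0.77).

Where does the transition state lie? The transition state lies at 44% of the stretch of the path in which the bonds change. The blind forecast that the transition state would be central holds: the two forming and breaking bonds have made 51% of their change in bond order at the transition state, on average: by that measure (under 40% early, over 60% late) it is central; where it lies on the way, in per cent of the stretch, is another measure.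

What do the bonds to H8 look like at that point? Once 44% of the stretch of the path in which the bonds change lies behind, the electronic energy at B3LYP-D3(BJ)/def2-SVP in the gas phase has come to 25.0 kcal/mol above the minimum at the reactant end of the path; H8-N3 measures 1.32 Å (bond order 0.44), H8-C8 measures 1.39 Å (0.45).

Do H8-C8 and H8-N3 change together, or one after the other? The blind forecast that the two bonds would change together along the path is left without a verdict here.

And does the path break into stages, or run through in one? The forecast that the path would run in one stage holds: along the path the bonds change in one stage.

How high is the saddle, counted from the reactant end? A second level gives a 29.4 kcal/mol barrier above the minimum at the reactant end of the path, in electronic energy at ωB97M-V/def2-TZVP//B3LYP-D3(BJ)/def2-SVP in the gas phase. The level of the geometry itself gives a 25.0 kcal/mol barrier above the minimum at the reactant end of the path, in electronic energy at B3LYP-D3(BJ)/def2-SVP in the gas phase. The blind forecast of 32.0 kcal/mol for the barrier in electronic energy above the minimum at the reactant end of the path at B3LYP-D3(BJ)/def2-SVP in the gas phase was 7.0 kcal/mol too high.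

Past the saddle, what is left of H8-C8? Once 94% of the stretch of the path in which the bonds change lies behind, the electronic energy at B3LYP-D3(BJ)/def2-SVP in the gas phase has come to 9.6 kcal/mol above the minimum at the reactant end of the path; H8-N3 measures 1.02 Å (bond order 0.82), H8-C8 measures 1.91 Å (0.06). The point at 94% of that stretch is not the path's end: its energy stands 7.8 kcal/mol above the minimum at the product end of the path. The step comes out with a reaction energy of 1.8 kcal/mol between the minima at the two ends of the path, in electronic energy at B3LYP-D3(BJ)/def2-SVP in the gas phase.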